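`[CH:6]#[N+:9][S-:4].CO/[CH:7]=[CH:5]/C=O>>CO[C@H:7]1[CH:6]=[N:9][S:4][C@@H:5]1C=O`

`N#CC[C:6]#[N+:9][S-:4].CO/[CH:7]=[CH:5]/C=O>>CO[C@@H:7]1[C:6](CC#N)=[N:9][S:4][C@H:5]1C=O`

Each of the two reactions drawn here, read from left to right, is a 1,3-dipolar cycloaddition of a nitrile sulfide to an alkene.

Both reactions use the same alkene, a three-carbon chain with a methoxy group on C7 and an aldehyde group on C5; C7-C5 is its double bond. Both also use the same reacting end on the nitrile sulfide: C6 triple-bonded to N9, and N9 bonded to S4, with a formal plus charge on N9 and a formal minus charge on S4. In the hydrogen member and the cyanomethyl member alike, two new bonds form: C6-C7 closes at one end of the alkene and S4-C5 at the other. No bond breaks outright. C7-C5 drops to a single bond, and C6-N9, drawn triple in the nitrile sulfide, is drawn double in the product. The one change sits on C6, an atom that gains a bond: the hydrogen member has a hydrogen there, and the cyanomethyl member has a methylene carbon carrying a cyano group. That cyano group lies outside the reacting atoms. Each product is a five-membered ring of three carbons, one nitrogen and one sulfur. In it, S4 is bonded to both N9 and C5, with the methoxy group still on C7 and the aldehyde group on C5.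

Both members' barriers are counted from the separated molecules; the numbers compared are electronic energies in the gas phase; two barriers that lie 1.0 kcal/mol or less apart count as too close to call; one set of geometries, from B3LYP-D3(BJ)/def2-SVP, serves both levels.

The hydrogen member's barrier stands at 14.0 kcal/mol and the cyanomethyl member's at 12.1 kcal/mol at B3LYP/def2-SVP; the gap is 1.9 kcal/mol, and the lower barrier is the cyanomethyl member's.

At B3LYP-D3(BJ)/def2-SVP, the hydrogen member has a barrier of 6.2 kcal/mol and the cyanomethyl member one of 2.4 kcal/mol: the two lie 3.8 kcal/mol apart, and the cyanomethyl member has the lower barrier.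

Between B3LYP/def2-SVP and B3LYP-D3(BJ)/def2-SVP the two barriers move by -7.8 kcal/mol (the hydrogen member) and -9.7 kcal/mol (the cyanomethyl member); the gap, the cyanomethyl member's barrier less the hydrogen member's, goes from -1.9 kcal/mol to -3.8 kcal/mol: a move of 1.9 kcal/mol.

With 522 pairs of 364 reactions of this class counted, 9.3 kcal/mol is the median size of a barrier's move and 0.6 kcal/mol that of a gap's; eight of ten gaps move by 1.8 kcal/mol or less; 317 of the pairs have a gap that is called at B3LYP/def2-SVP: at B3LYP-D3(BJ)/def2-SVP the order is kept in 227 of these, turned round in 8 and too close to call in 82; the count holds this pair too.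

For a further pair of this class, what the gap is at B3LYP/def2-SVP serves as the estimate at B3LYP-D3(BJ)/def2-SVP, and 1.8 kcal/mol is what eight of ten keep within; a barrier by itself moves by 9.3 kcal/mol in the median, at least twice as far as a gap (0.6 kcal/mol); the 1.8 kcal/mol comes from the spread of the gaps' moves and holds nothing of the error of either level.

This pair's own move of the gap, 1.9 kcal/mol, lies beyond the 1.8 kcal/mol of eight in ten; the order of the two holds, with the cyanomethyl member the lower at B3LYP/def2-SVP as at B3LYP-D3(BJ)/def2-SVP.

How often such an estimate holds was counted on some computed cases of the class; for further cases it may hold less often.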